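`Cl[C:7](=[CH2:5])[CH:6]=[O:9].C1C[CH:2]=[CH:4]O1`

Which bonds change when the two molecules of this step become one? The ring of atoms in which the bonds change runs C5, C7, C6, O9, C4, C2 and back to C5 in `Cl[C:7](=[CH2:5])[CH:6]=[O:9].C1C[CH:2]=[CH:4]O1>>Cl[C:7]1=[CH:6][O:9][C@H:4]2OCC[C@H:2]2[CH2:5]1`. As drawn, from left to right, this step is a hetero-Diels-Alder reaction of a heterodiene with an alkene. The heterodiene, `[CH2:5]=[C:7](Cl)[CH:6]=[O:9]`, is an open chain of three carbons ending in an aldehyde: a terminal methylene, C5, is double-bonded to C7, C7 is single-bonded to the aldehyde carbon C6, and C6 is double-bonded to O9. C7 carries the chlorine. The alkene, `[CH:2]1=[CH:4]OCC1`, is a five-membered ring with one oxygen in it, and its double bond is C2-C4. That ring oxygen sits on C4, and a ring methylene sits on C2. The product, `Cl[C:7]1=[CH:6][O:9][C@H:4]2OCC[C@H:2]2[CH2:5]1`, is one molecule of two fused rings: the five-membered ring of the alkene and a new six-membered ring containing O9, sharing C2-C4. Two bonds are new on the product side: C5-C2 and O9-C4. C5-C7 drops to a single bond, C6-O9 drops to a single bond, and C2-C4 drops to a single bond. C7-C6 rises to a double bond. C4 now holds two oxygens, O9 and the ring oxygen of the alkene, and C2 and C4 are drawn as stereocentres, each with one hydrogen. In this class two molecules become one; both reaction energies are taken between the separate, relaxed molecules of the two sides, the reactant side's energy being taken off the product side's; a single level serves throughout, B3LYP-D3(BJ)/def2-SVP in the gas phase, for geometries and harmonic frequencies too. The correction of this step is +5.6 kcal/mol: its reaction energy is -36.3 kcal/mol in electronic energy and -30.7 kcal/mol with zero-point energy. Zero-point energy is what vibrations hold even at absolute zero; one molecule made from two has more vibrations than the two had together. Class aside, over 22,029 computed steps in which two molecules become one, none larger than 28 non-hydrogen atoms, around a median of +4.5 kcal/mol, four in five of the corrections lie from +3.4 kcal/mol to +5.6 kcal/mol; a step of an unknown class can go by this: add 4.5 kcal/mol to its electronic reaction energy, give or take 1.1 kcal/mol. That margin comes from the classes counted, most of them cycloadditions, and holds less often outside them. In this one class 174 steps are counted: median correction +5.3 kcal/mol, four fifths of them between +4.9 kcal/mol and +6.0 kcal/mol; this step's own correction lies inside that range. The finer rule puts the reaction energy with zero-point energy of a further step of the class at its electronic reaction energy plus 5.3 kcal/mol, margin 0.7 kcal/mol, as far as that range reaches from the median; it is the correction's spread that the margin measures: how accurate the reaction energy is at this level is another matter. For this step the coarser estimate is -31.8 kcal/mol, the computed value -30.7 kcal/mol: 1.1 kcal/mol away, inside the coarser rule's margin of 1.1 kcal/mol. The class's rule, worked likewise: -36.3 kcal/mol plus 5.3 kcal/mol gives -31.0 kcal/mol, 0.3 kcal/mol from the computed -30.7 kcal/mol, inside the class's margin of 0.7 kcal/mol; the nearer estimate is the class's.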